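In `C[B-:4](C)([CH2:3][CH:7]=[CH2:9])[NH+:8]=[CH2:2]>>C[B:4](C)[NH:8][CH2:2][CH2:9][CH:7]=[CH2:3]`, the bond C9-C2 has to form and the bond C3-B4 has to break. As drawn, from left to right, this step is a transfer of the allyl group from boron to the imine carbon within the adduct of an allylborane with an imine, over a ring of six, giving an aminoborane. The reactant carries two formal charges on neighbouring atoms: B4 is negative and N8 is positive. B4 bears two methyl groups, N8 and the allyl group, which is attached through its methylene carbon C3 and has its double bond between C7 and the terminal carbon C9. N8 bears one hydrogen and is double-bonded to C2, a methylene carbon. At the saddle point the reacting atoms form a ring of six atoms, in the shape of a boat. C9-C7 drops to a single bond, C7-C3 rises to a double bond, and N8-C2 drops to a single bond. In the product `[CH2:3]=[CH:7][CH2:9][CH2:2][NH:8][B:4](C)C`, the methylene carbon C2 links N8 to C9, C3 is the terminal carbon of the alkene, and B4, with three neighbours, and N8 are free of formal charge. The two barriers are taken from the reactant at its lowest located minimum; one level serves throughout, B3LYP-D3(BJ)/def2-SVP, for geometries and harmonic frequencies too; free energies are for an ideal gas at 1 atm, 298.15 K; in this class one molecule passes through the saddle point. A Gibbs free energy of activation adds to the electronic barrier the changes in zero-point energy, thermal enthalpy and, times minus the temperature, entropy. In free energy the barrier of this step reads 10.1 kcal/mol, in electronic energy 9.3 kcal/mol: they differ by the correction, +0.8 kcal/mol. +1.4 kcal/mol is the entropy term by itself: translation and nearly all rotation of the single molecule carry through to the saddle point unchanged. Over 192 counted steps of the class: a median correction of +1.6 kcal/mol, +1.0 kcal/mol to +2.4 kcal/mol for four in five; this step's correction lies under that range. With 1.6 kcal/mol added, the electronic barrier met the barrier in free energy within 0.8 kcal/mol in at least four of five counted steps; the same serves for a further step of the class. Here: 9.3 kcal/mol plus 1.6 kcal/mol makes 10.9 kcal/mol, against 10.1 kcal/mol computed: 0.8 kcal/mol apart, inside the margin; the margin is the longer of that range's two sides from the median, so a step beyond the end nearer the median can still lie inside it.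

How often such an estimate holds was counted on some computed cases of the class; for further cases it may hold less often.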